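Let us put the step on the board: `C/[CH:9]=[CH:4]/[CH:3]=[CH2:7].c1cc(C[CH:1]=[O:5])co1>>C[C@@H:9]1[CH:4]=[CH:3][CH2:7][C@H:1](Cc2ccoc2)[O:5]1`. C9 carries a methyl group, and C7 at the other end of the chain is a bare methylene end. C1 is an aldehyde carbon, joined to a methylene group that leads on to a furan ring, and O5 is its oxygen. As drawn, from left to right, this step is a hetero-Diels-Alder reaction of a diene with a heterodienophile. C7-C1 forms and C9-O5 forms, so a six-membered ring closes through C1, O5, C9, C4, C3 and C7. C3-C4 rises to a double bond. C7-C3 drops to a single bond, C4-C9 drops to a single bond and C1-O5 drops to a single bond. The saddle point is endo, with six reacting atoms in its ring.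

What should such a pair do? The forecaster reasoned that the aldehyde carries no activating group. It judged that the furan ring stays too remote to reach the reacting centers. The forecaster thought the methyl group activates the diene only modestly. A thermal addition of this unactivated carbonyl to a plain diene should therefore be a demanding climb. The forecaster reasoned that the step trades two pi bonds for two sigma bonds. It thought the strong carbonyl pi bond would release less than an all-carbon case, but it expected ring formation from two separate molecules to stay clearly downhill.

Now we want a number, and a convention to hold it: unless something else is named, an energy here is an electronic energy at ωB97M-V/def2-TZVP on geometries from B3LYP-D3(BJ)/def2-SVP in the gas phase and a barrier is counted from the separated molecules. The climb comes out in the calculation as a barrier of 21.5 kcal/mol at ωB97M-V/def2-TZVP//B3LYP-D3(BJ)/def2-SVP in the gas phase, in electronic energy, above the separated molecules. On the height of this climb, the blind forecast of 33.0 kcal/mol for the barrier in electronic energy above the separated molecules at ωB97M-V/def2-TZVP//B3LYP-D3(BJ)/def2-SVP in the gas phase proved 11.5 kcal/mol too high.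

Where do we count from? The partners can also meet as a complex, and our second zero sits there. The same saddle point then carries a barrier of 25.0 kcal/mol at ωB97M-V/def2-TZVP//B3LYP-D3(BJ)/def2-SVP in the gas phase, in electronic energy, above the complex of the two partners. How far apart do the two zeros lie? Counted from the complex of the two partners the barrier in electronic energy at B3LYP-D3(BJ)/def2-SVP in the gas phase is 4.8 kcal/mol higher than counted from the separated molecules. One caution: in a basis of this size each partner borrows the other's basis functions once the two are close, which lowers the complex and the transition state by a few kcal/mol against the separated molecules (basis-set superposition).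

Now we hold the geometries still and change the method. The barrier in electronic energy above the separated molecules in the gas phase, always with the saddle point and the minima on both sides as optimised at B3LYP-D3(BJ)/def2-SVP, comes to 16.1 kcal/mol at B3LYP-D3(BJ)/def2-SVP, 15.2 kcal/mol at B3LYP-D3(BJ)/6-31G(d), 14.3 kcal/mol at PBE0-D3(BJ)/def2-SVP and 21.5 kcal/mol at ωB97M-V/def2-TZVP. Two shifts go on the board. In electronic energy in the gas phase, the change from B3LYP-D3(BJ)/def2-SVP to B3LYP-D3(BJ)/6-31G(d)//B3LYP-D3(BJ)/def2-SVP moves the barrier, counted from the separated molecules, by 0.9 kcal/mol: the two values count as about the same. In electronic energy in the gas phase, the change from B3LYP-D3(BJ)/def2-SVP to PBE0-D3(BJ)/def2-SVP//B3LYP-D3(BJ)/def2-SVP lowers the barrier, counted from the separated molecules, by 1.8 kcal/mol.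

Then we ask where the step leads. The path ends with a -20.0 kcal/mol reaction energy at ωB97M-V/def2-TZVP//B3LYP-D3(BJ)/def2-SVP in the gas phase, in electronic energy, between the minima at the two ends of the path. We also write down a -17.2 kcal/mol reaction energy at B3LYP-D3(BJ)/def2-SVP in the gas phase, in electronic energy, between the minima at the two ends of the path. The calculation reaches a -29.2 kcal/mol reaction energy at ωB97M-V/def2-TZVP//B3LYP-D3(BJ)/def2-SVP in the gas phase, in electronic energy, between the separate, relaxed molecules of the two sides. The blind forecast of -20.0 kcal/mol for the reaction energy in electronic energy between the separate, relaxed molecules of the two sides at ωB97M-V/def2-TZVP//B3LYP-D3(BJ)/def2-SVP in the gas phase proved 9.2 kcal/mol too high.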